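Note to self, reading the drawing: `C([N:5]1CCC(c2c3cc(C(OC)=O)ccc3[nH]c2)=CC1)C.c1cc(ccc1F)[CH2:4][Br:9]>>CC[N@+:5]1([CH2:4]c2ccc(F)cc2)CC=C(c2c[nH]c3ccc(C(=O)OC)cc23)CC1.[Br-:9]`. The substrate holds a six-membered ring with one carbon-carbon double bond. N5 is the ring nitrogen, it bears an ethyl group and two ring methylene carbons, and it carries no hydrogen. In the fluorobenzyl bromide, C4 is a methylene carbon bearing Br9 and a phenyl ring with fluorine para to C4. On the right of the arrow, N5 has four carbon neighbours and a formal plus charge, and bromide is a separate anion.

As drawn, the step is an SN2 attack on an alkyl halide by a tertiary amine.

So one bond forms, N5-C4, and one breaks, C4-Br9, both at C4. How far apart are N5 and C4 at the transition state, and how far has C4-Br9 stretched? In the calculation the reactant side has a C4-Br9 length of 1.96 Å at the path's reactant end, and the optimised transition state shows an N5-C4 separation of 2.01 Å and C4-Br9 at 2.56 Å in the transition structure. The product has N5-C4 measuring 1.52 Å at the product end of the path.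

Lengths alone leave open how much bonding remains at the saddle point. A note on the scale: GFN2-xTB yielded the Wiberg bond orders and the charges. The computed saddle point has a bond order of 0.34 for N5-C4 at the transition state and a bond order of 0.46 for C4-Br9.

Which partner gives electrons? The substrate has given up charge at the saddle point, and the fluorobenzyl bromide has taken up charge at the saddle point.

Last question: how high is the climb? The neural network potential OrbMol v2 gave both geometries and energies. For the energy: the scale is gas-phase electronic energy, from the complex of both partners, if nothing else is said. This step has a barrier that comes to 24.7 kcal/mol. The barrier is that of a single initial conformer. The potential imitates ωB97M-V in def2-TZVPD.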